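What can be said before any calculation? The diene `F/[CH:5]=[CH:2]/[CH:4]=[CH2:7]` carries fluorine on its end carbon C5, and its other end, C7, is a plain methylene. Between them stand the inner carbons C2 and C4. The aldehyde `Clc1ccccc1[CH:6]=[O:3]` has its carbonyl carbon C6 bonded to a chlorophenyl ring, with the chlorine on the ring carbon next to the one that bears C6. The carbonyl oxygen O3 carries nothing further.

Which bonds can form? The two ends of the diene can meet the two ends of the carbonyl group in two ways. The ortho pairing, drawn `F/[CH:5]=[CH:2]/[CH:4]=[CH2:7].Clc1ccccc1[CH:6]=[O:3]>>F[C@@H:5]1[CH:2]=[CH:4][CH2:7][O:3][C@@H:6]1c1ccccc1Cl`, joins C5 to C6 and C7 to O3, and it leaves fluorine and the aryl group on neighbouring ring carbons. The meta pairing, drawn `F/[CH:5]=[CH:2]/[CH:4]=[CH2:7].Clc1ccccc1[CH:6]=[O:3]>>F[C@@H:5]1[CH:2]=[CH:4][CH2:7][C@H:6](c2ccccc2Cl)[O:3]1`, joins C7 to C6 and C5 to O3, and it leaves fluorine on a carbon bonded to the ring oxygen. Each pairing goes by two names, endo and exo, with the same bonds made and with products drawn as different stereoisomers. In every case C2-C4 rises to a double bond, C5-C2 and C4-C7 drop to a single bond, and C6-O3 drops to a single bond. At each transition state the reacting atoms form a ring of six atoms.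

What separates the four? The drawings alone allow only a forecast. From the structures the forecaster reasoned that fluorine would push electron density to the far end, C7. C7 should then be the nucleophilic end of the diene and C5 the electrophilic end. The forecaster argued that C7 should pair with the electrophilic carbon C6 and C5 with O3. The ortho pairing would set electrophilic C5 against electrophilic C6, and the forecaster expected that both ortho paths would lie above both meta paths. The forecaster judged that attraction between the aryl ring and the diene would place endo below exo in each pairing.

The level is ωB97M-V/def2-TZVP//B3LYP-D3(BJ)/def2-SVP in the gas phase, the energies are given in electronic energy and a barrier is counted from the separated molecules, unless something else is named. The blind forecast that the barriers would rise in the order the endo meta path, the exo meta path, the endo ortho path and the exo ortho path holds: in rising order of the barrier in electronic energy above the separated molecules at ωB97M-V/def2-TZVP//B3LYP-D3(BJ)/def2-SVP in the gas phase: the endo meta path, 19.5 kcal/mol; the exo meta path, 21.8 kcal/mol; the endo ortho path, 25.7 kcal/mol; the exo ortho path, 27.6 kcal/mol.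

Can the saddle points themselves tell the paths apart? By bond order is meant the Wiberg bond order in the IAO basis, at B3LYP-D3(BJ)/def2-SVP. For the meta pairing the optimised structures have C7-C6 at 2.09 Å and C5-O3 at 1.96 Å at the transition state of the endo meta path, against C7-C6 at 2.13 Å and C5-O3 at 1.96 Å at the transition state of the exo meta path. How far have these bonds come? C7-C6 stands at 44% of its change in bond order at the transition state of the endo meta path, and C5-O3 stands at 36% of its change in bond order. Next, C7-C6 stands at 43% of its change in bond order at the transition state of the exo meta path, and C5-O3 stands at 36% of its change in bond order. Where do these two saddle points stand on their paths? The transition state of the endo meta path is central, and the transition state of the exo meta path is early.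

The ortho paths form C5-C6 and C7-O3 instead. Their optimised structures have C5-C6 at 2.12 Å and C7-O3 at 1.92 Å at the transition state of the endo ortho path, against C5-C6 at 2.13 Å and C7-O3 at 1.92 Å at the transition state of the exo ortho path. Again the question is how far each bond has come. C5-C6 stands at 43% of its change in bond order at the transition state of the endo ortho path, and C7-O3 stands at 45% of its change in bond order. Next, C5-C6 stands at 42% of its change in bond order at the transition state of the exo ortho path, and C7-O3 stands at 45% of its change in bond order. Do the two ortho bonds keep pace with each other? At the transition state of the endo ortho path, C7-O3 and C5-C6 are about equally far along, and C7-O3 and C5-C6 are about equally far along at the transition state of the exo ortho path. As for their place on the path, the transition state of the endo ortho path is central, and the transition state of the exo ortho path is central.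

Now the gaps. How far apart do the two meta paths stand? The barrier in electronic energy above the separated molecules at ωB97M-V/def2-TZVP//B3LYP-D3(BJ)/def2-SVP in the gas phase of the endo meta path lies 2.3 kcal/mol below that of the exo meta path, and the endo meta path is favoured over the exo meta path, of the paths computed. Across the two endo paths, the barrier in electronic energy above the separated molecules at ωB97M-V/def2-TZVP//B3LYP-D3(BJ)/def2-SVP in the gas phase of the endo ortho path lies 6.2 kcal/mol above that of the endo meta path.

What of the products? In rising order of the reaction energy in electronic energy between the separate, relaxed molecules of the two sides at ωB97M-V/def2-TZVP//B3LYP-D3(BJ)/def2-SVP in the gas phase: the exo meta path, -35.4 kcal/mol; the endo meta path, -30.9 kcal/mol; the endo ortho path, -26.3 kcal/mol, and the exo ortho path, -25.3 kcal/mol, about the same.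

Does the reaction energy go along with the barrier here?

Among the four paths, in four of the five pairs that differ in both, the lower barrier in electronic energy above the separated molecules at ωB97M-V/def2-TZVP//B3LYP-D3(BJ)/def2-SVP in the gas phase goes with the lower reaction energy between the separate, relaxed molecules of the two sides, in the other one with the higher; in one further pair the barrier differs though the reaction energy does not.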